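`C[C:2](=O)[C@@H:4](C)[C:1](N)=[O:5]`

Which bonds change in this step, and how far is its barrier corrected?

The ring of atoms in which the bonds change holds four atoms at the saddle point, C2, C4, C1 and O5, and the step is drawn as `C[C:2](=O)[C@@H:4](C)[C:1](N)=[O:5]>>C[C:2](=O)[O:5]/[C:1](N)=[CH:4]\C`. A class here gathers steps in which the same bonds change; in this step a carbon-oxygen bond forms, a carbon-carbon bond breaks, a carbon-carbon single bond becomes a double bond and a carbon-oxygen double bond becomes a single bond; its fellow members are steps that start from one molecule, from two public data sets, recomputed here. The class takes in which changing bonds share an atom and leaves out all else in a structure; in size the members go up to 10 non-hydrogen atoms.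

The reactant is a single open-chain molecule. C4 is a stereocentre that carries a hydrogen and a methyl group and links two carbonyl carbons. C2 is the carbon of a ketone and bears a methyl group and its own carbonyl oxygen. C1 is the carbon of a primary amide and bears the amino group, with O5 as the amide oxygen. C2-O5 forms between the amide oxygen and the ketone carbon. C4-C2 breaks, and C2 parts from C4 with its methyl group and carbonyl oxygen. C4-C1 rises to a double bond. C1-O5 drops to a single bond. The product `C/[CH:4]=[C:1](/N)[O:5][C:2](C)=O` is new in two places: an ester link that runs from C2 through O5 to C1, and a carbon-carbon double bond between C1 and C4, with the amino group on C1 and a hydrogen and a methyl group on C4. The stereocentre at C4 is gone.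

The two barriers are taken from the minimum at the reactant end of the path; one level serves throughout, B3LYP-D3(BJ)/def2-SVP in the gas phase, for geometries and harmonic frequencies too; in this class one molecule passes through the saddle point. The energy that vibrations keep at absolute zero, the zero-point energy, differs between starting point and saddle point: that difference is added to the electronic barrier. The electronic barrier of this step, 59.3 kcal/mol, becomes 57.5 kcal/mol with zero-point energy: the correction amounts to -1.8 kcal/mol. 244 of this class's steps give a median correction of -2.4 kcal/mol; their middle four fifths span -3.3 kcal/mol to -1.3 kcal/mol; the step told here lies inside that range. With only the electronic barrier of a further step in hand: take off 2.4 kcal/mol, keep 1.1 kcal/mol as margin; at least four of five counted steps lay inside. Tried on this step: 59.3 kcal/mol with 2.4 kcal/mol taken off comes to 56.9 kcal/mol; the calculation gives 57.5 kcal/mol: 0.6 kcal/mol off, inside the margin.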